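Take nothing on trust, and begin at the reactant end of the path, where every bond is still as drawn. The reactant is `N[c:1]1[nH][c:6](N)[c:7](O)[cH:8]1`, a ring of five atoms. Its nitrogen carries a hydrogen and is bonded to both C1 and C6. C1 and C6 each bear an amino group. C7 carries the hydroxyl group, and C8 carries a hydrogen. Going round the carbon side, C6 is bonded to C7, C7 to C8, and C8 to C1.

The product is `N[C@@:1]12N[C@:6]1(N)[C:7](O)=[CH:8]2`. What has to be known is which atoms are joined there that were apart in the reactant. The answer can be read from the drawing. C6-C1 forms. The ring nitrogen was already attached to both carbons, so the new bond closes a ring of three atoms made of C1, C6 and that nitrogen. On the other side it closes a ring of four atoms made of C1, C6, C7 and C8. The product is therefore bicyclic, and the two small rings share the new bond. In the drawn product the only double bond left in the skeleton lies between C7 and C8.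

A sceptic now has four questions. How is the progress of a bond to be counted at all? Where on the path does the transition state lie? How high is the barrier? Where do the atoms and the energy stand when the bond changes are all but over?

The counting comes before anything else. In what follows, by bond order is meant the Wiberg bond order in the IAO basis, by charge the IAO charge. The energies need a convention too: unless something else is named, an energy here is an electronic energy at B3LYP-D3(BJ)/def2-SVP in the gas phase, and a barrier is counted from the minimum at the reactant end of the path.

Does the path have a resting place on the way, or does it go through in one sweep? According to the calculation, the path runs in one stage. With that settled, the place of the top can be asked for, and the calculation gives the answer that the transition state comes at 42% of the stretch of the path in which the bonds change. Counted by the bonds themselves, judged by how far the bond changes have come, the transition state is central.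

Now the height. For this ring closure the calculation gives an 81.5 kcal/mol barrier in electronic energy above the minimum at the reactant end of the path at B3LYP-D3(BJ)/def2-SVP in the gas phase. A single method is a thin basis for a number, and a second one on the same geometries gives a 79.0 kcal/mol barrier in electronic energy above the minimum at the reactant end of the path at ωB97M-V/def2-TZVP//B3LYP-D3(BJ)/def2-SVP in the gas phase.

What does the molecule look like just past the top? The thing to look at is the distance between the two carbons that flank the nitrogen, and the bond order that goes with it. In the calculation, 51% into the stretch of the path in which the bonds change, the electronic energy at B3LYP-D3(BJ)/def2-SVP in the gas phase stands at 81.3 kcal/mol above the minimum at the reactant end of the path; C6-C1 is 1.77 Å long (bond order 0.52). For the new bond alone, C6-C1 is half changed at 49% of the stretch of the path in which the bonds change.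

What remains is the far end of the stretch. There the same two quantities are to be read again, the distance and the bond order, and beside them the energy of the bicyclic skeleton against the starting ring. The calculation finds that 99% into the stretch of the path in which the bonds change, the electronic energy at B3LYP-D3(BJ)/def2-SVP in the gas phase stands at 74.5 kcal/mol above the minimum at the reactant end of the path; C6-C1 is 1.50 Å long (bond order 0.84).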